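`COc1ccc([CH:3]=[N+:4]=[N-:8])cc1.C/[CH:9]=[CH:6]\C=O`

Which number is the barrier of this step, when one saddle point can be quoted as several?

Two new bonds have to be made, C3-C6 and N8-C9, in the reaction `COc1ccc([CH:3]=[N+:4]=[N-:8])cc1.C/[CH:9]=[CH:6]\C=O>>COc1ccc([C@H:3]2[N:4]=[N:8][C@H:9](C)[C@@H:6]2C=O)cc1`. No drawn bond is lost outright. C3-N4 drops to a single bond, and C6-C9 drops to a single bond. N4 and N8 are the two nitrogens of the diazo group, with N8 at its end, and they stay joined. C3 bears the methoxyphenyl ring, C6 the aldehyde group and C9 the methyl group. The product carries a five-membered ring that holds both nitrogens. The step drawn here, read from left to right, is a 1,3-dipolar cycloaddition of a diazo compound to an alkene.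

Now your question can be split in three. How high is the saddle point? What happens to that height when the kind of energy changes? And from which starting point is it counted?

We need one reference figure to begin with. Here the level is ωB97M-V/def2-TZVP//B3LYP-D3(BJ)/def2-SVP in the gas phase, energies are told in electronic energy and a barrier is measured from the separated molecules, save where something else is named. On that footing the step has a barrier of 11.2 kcal/mol above the separated molecules, in electronic energy at ωB97M-V/def2-TZVP//B3LYP-D3(BJ)/def2-SVP in the gas phase.

Let us walk through the kinds of energy one at a time, beginning with zero-point energy. With that term included, the calculation arrives at a barrier of 12.7 kcal/mol above the separated molecules, in electronic energy with zero-point energy at ωB97M-V/def2-TZVP//B3LYP-D3(BJ)/def2-SVP in the gas phase. Going from electronic energy to electronic energy with zero-point energy at B3LYP-D3(BJ)/def2-SVP in the gas phase raises the barrier, counted from the separated molecules, by 1.5 kcal/mol.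

Enthalpy is the next kind. The enthalpy of activation is the enthalpy of the transition state minus that of the starting molecules: the heat that has to be put in at constant pressure to reach the saddle point. For this step the value is a barrier of 12.1 kcal/mol above the separated molecules, in enthalpy at ωB97M-V/def2-TZVP//B3LYP-D3(BJ)/def2-SVP in the gas phase. Going from electronic energy to enthalpy at B3LYP-D3(BJ)/def2-SVP in the gas phase moves the barrier, counted from the separated molecules, by 0.9 kcal/mol: the two values count as about the same.

What does free energy make of the same saddle point? The answer is a barrier of 25.7 kcal/mol above the separated molecules, in free energy (harmonic, 1 atm) at ωB97M-V/def2-TZVP//B3LYP-D3(BJ)/def2-SVP in the gas phase. Going from electronic energy to free energy (harmonic, 1 atm) at B3LYP-D3(BJ)/def2-SVP in the gas phase raises the barrier, counted from the separated molecules, by 14.5 kcal/mol. Changing the treatment of the low modes leads to a barrier of 26.6 kcal/mol above the separated molecules, in free energy (low modes after Grimme, 1 atm) at ωB97M-V/def2-TZVP//B3LYP-D3(BJ)/def2-SVP in the gas phase. Changing the standard state as well gives a barrier of 24.7 kcal/mol above the separated molecules, in free energy (low modes after Grimme, 1 M) at ωB97M-V/def2-TZVP//B3LYP-D3(BJ)/def2-SVP in the gas phase.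

So far every figure has started from the separated molecules. The two partners can also form a complex, and that minimum at the reactant end of the path is a starting point of its own. From there the step has a barrier of 18.3 kcal/mol above the complex of the two partners, in electronic energy at ωB97M-V/def2-TZVP//B3LYP-D3(BJ)/def2-SVP in the gas phase. On the same saddle point, the free-energy count from that minimum gives a barrier of 20.7 kcal/mol above the complex of the two partners, in free energy (low modes after Grimme, 1 atm) at ωB97M-V/def2-TZVP//B3LYP-D3(BJ)/def2-SVP in the gas phase. How far apart do the two zeros lie? Counted from the complex of the two partners the barrier in electronic energy at B3LYP-D3(BJ)/def2-SVP in the gas phase is 7.7 kcal/mol higher than counted from the separated molecules. The depth of the complex is no sharp number here: in a double-zeta basis close partners borrow each other's basis functions, and that lowers both the complex and the transition state by a few kcal/mol against the separated molecules.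

Where does the step lead? The path has a -17.9 kcal/mol reaction energy between the minima at the two ends of the path, in electronic energy at B3LYP-D3(BJ)/def2-SVP in the gas phase. It also has a -28.1 kcal/mol reaction energy between the minima at the two ends of the path, in electronic energy at ωB97M-V/def2-TZVP//B3LYP-D3(BJ)/def2-SVP in the gas phase.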